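`[CH:5]#[N+:2][NH-:1].COC[C:9]1=[CH:6]CCCC1`

Notes to self, nitrile imine step. C9 carries the methoxymethyl group and one ring methylene, and it is double-bonded to C6, which carries one hydrogen. On the other partner, C5 is a bare terminal carbon with one hydrogen, N2 in the middle has the formal plus charge, and N1 at the far end has one hydrogen and the formal minus charge.

The step as drawn: `[CH:5]#[N+:2][NH-:1].COC[C:9]1=[CH:6]CCCC1>>COC[C@:9]12CCCC[C@H:6]1[NH:1][N:2]=[CH:5]2`.

As drawn, from left to right, this step is a 1,3-dipolar cycloaddition of a nitrile imine to an alkene.

Two bonds must form, C5-C9 and N1-C6. C9-C6 drops to a single bond, and C5-N2 drops from a triple to a double bond. A five-membered ring closes onto the six-membered ring of the alkene partner, and C9 ends up quaternary.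

From the structures one would expect a reactive dipole meeting an alkene with only a weak donor on it. That should leave a moderate frontier orbital gap. The forecaster thought the growth of C9 into a quaternary centre would push the barrier up somewhat. The ring alkene should also resist pyramidalising a little. The small dipole should keep the climb in check. The forecaster reasoned that two sigma bonds replacing one carbon-carbon pi bond and the dipole's in-plane pi system would release a lot of energy. It expected the quaternary centre and the fused bicycle to trim that slightly.

Now the numbers. Here the level is ωB97M-V/def2-TZVP//B3LYP-D3(BJ)/def2-SVP in the gas phase, energies are told in electronic energy and a barrier is measured from the separated molecules, save where something else is named.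

For the saddle point, the calculation finds an 11.0 kcal/mol barrier in electronic energy above the separated molecules at ωB97M-V/def2-TZVP//B3LYP-D3(BJ)/def2-SVP in the gas phase. As for the height of this climb, the blind forecast of 13.0 kcal/mol for the barrier in electronic energy above the separated molecules at ωB97M-V/def2-TZVP//B3LYP-D3(BJ)/def2-SVP in the gas phase turned out 2.0 kcal/mol too high, which counts as a hit.

Next along the ladder of energies, zero-point energy brings a 12.4 kcal/mol barrier in electronic energy with zero-point energy above the separated molecules at ωB97M-V/def2-TZVP//B3LYP-D3(BJ)/def2-SVP in the gas phase. The enthalpy of activation is the heat content of the saddle point minus that of the starting molecules, which adds thermal motion and the pressure-volume term to the electronic and zero-point energies. Its value here is an 11.8 kcal/mol barrier in enthalpy above the separated molecules at ωB97M-V/def2-TZVP//B3LYP-D3(BJ)/def2-SVP in the gas phase.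

Free energy comes next, with the harmonic treatment giving a 24.5 kcal/mol barrier in free energy (harmonic, 1 atm) above the separated molecules at ωB97M-V/def2-TZVP//B3LYP-D3(BJ)/def2-SVP in the gas phase. Handling the low modes after Grimme gives a 24.7 kcal/mol barrier in free energy (low modes after Grimme, 1 atm) above the separated molecules at ωB97M-V/def2-TZVP//B3LYP-D3(BJ)/def2-SVP in the gas phase. The other standard state brings a 22.6 kcal/mol barrier in free energy (harmonic, 1 M) above the separated molecules at ωB97M-V/def2-TZVP//B3LYP-D3(BJ)/def2-SVP in the gas phase in the harmonic treatment. With the low modes after Grimme it brings a 22.8 kcal/mol barrier in free energy (low modes after Grimme, 1 M) above the separated molecules at ωB97M-V/def2-TZVP//B3LYP-D3(BJ)/def2-SVP in the gas phase.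

Everything up to here started from the separated molecules. The two partners also form a complex at the reactant end of the path, and that minimum is a second place to start the count. From there the climb comes out as a 14.3 kcal/mol barrier in electronic energy above the complex of the two partners at ωB97M-V/def2-TZVP//B3LYP-D3(BJ)/def2-SVP in the gas phase. Free energy from the same complex comes out as an 18.5 kcal/mol barrier in free energy (harmonic, 1 atm) above the complex of the two partners at ωB97M-V/def2-TZVP//B3LYP-D3(BJ)/def2-SVP in the gas phase.

Last, where the step leads.

The path carries a reaction energy of -49.1 kcal/mol in electronic energy between the minima at the two ends of the path at B3LYP-D3(BJ)/def2-SVP in the gas phase.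

It also carries a reaction energy of -55.9 kcal/mol in electronic energy between the minima at the two ends of the path at ωB97M-V/def2-TZVP//B3LYP-D3(BJ)/def2-SVP in the gas phase.

The two sides have a reaction energy of -66.6 kcal/mol in electronic energy between the separate, relaxed molecules of the two sides at ωB97M-V/def2-TZVP//B3LYP-D3(BJ)/def2-SVP in the gas phase.

The blind forecast of -44.0 kcal/mol for the reaction energy in electronic energy between the separate, relaxed molecules of the two sides at ωB97M-V/def2-TZVP//B3LYP-D3(BJ)/def2-SVP in the gas phase turned out 22.6 kcal/mol too high.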